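`C[C:3](N)=[O:1].C[CH:8]1C[N:6]1O`

Four reacting atoms, N6, C3, O1 and C8, make up the ring in which the bonds change at the saddle point, and the step is drawn as `C[C:3](N)=[O:1].C[CH:8]1C[N:6]1O>>C[C:3]1(N)[O:1][CH:8](C)C[N:6]1O`. The class of this step gathers steps that start from two molecules, drawn from a public data set and recomputed at one level, in each of which, as here, a carbon-nitrogen bond forms, a carbon-oxygen bond forms, a carbon-nitrogen bond breaks and a carbon-oxygen double bond becomes a single bond. Of a structure only the changing bonds, and which of them have an atom in common, decide on membership; 10 non-hydrogen atoms is the largest member's size.

One molecule is acetamide, `C[C:3](N)=[O:1]`. Its carbonyl carbon C3 carries a methyl group and an amino group and is double-bonded to the oxygen O1. The other molecule, `C[CH:8]1C[N:6]1O`, is an aziridine, a three-membered ring of N6, C8 and a methylene carbon. N6 carries a hydroxy group, and C8 carries a methyl group and one hydrogen. The methylene carbon is bonded to both of them.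

N6-C3 forms between the ring nitrogen and the carbonyl carbon. C8-O1 forms between the carbonyl oxygen and the ring carbon that bears the methyl group. C8-N6 breaks, and the three-membered ring is lost. C3-O1 drops to a single bond. The product, `C[CH:8]1C[N:6](O)[C:3](C)(N)[O:1]1`, has a new five-membered ring with O1 and N6 as its two heteroatoms, both bonded to C3. C3 now bears four single bonds, two of them to its methyl and amino groups, C8 now bears O1, and N6 now bears C3.

In this class two molecules meet at the saddle point; its barriers here are measured from the separated molecules, at B3LYP-D3(BJ)/def2-SVP, on that level's own geometries and harmonic frequencies, each gas ideal at 1 atm, 298.15 K. A free energy of activation holds more than the electronic barrier: the changes in zero-point energy and thermal enthalpy, and the entropy change times minus the temperature. The electronic barrier of this step, 45.8 kcal/mol, becomes 62.3 kcal/mol in free energy: the correction amounts to +16.5 kcal/mol. Taken alone the entropy term amounts to +16.1 kcal/mol; joining two freely moving molecules into one unit at the saddle point trades translation and rotation for vibration. Among 120 steps of this class the correction runs from +11.8 kcal/mol to +15.4 kcal/mol in four cases of five, with +14.0 kcal/mol as its median; the step told here lies over that range. With 14.0 kcal/mol added, the electronic barrier met the barrier in free energy within 2.2 kcal/mol in at least four of five counted steps; the same serves for a further step of the class. For this step the sum is 59.8 kcal/mol, the computed barrier 62.3 kcal/mol: a gap of 2.5 kcal/mol, outside the margin.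

How often such an estimate holds was counted on some computed cases of the class; for further cases it may hold less often.

B3LYP-D3(BJ)/def2-SVP puts this step's electronic barrier too low: on the same geometries ωB97M-V/def2-TZVP gives 55.4 kcal/mol.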